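`FC(F)(F)[C:7]([CH:1]=[C:9]=[O:4])=[O:3].FC(F)(F)[C:6](C(F)(F)F)=[O:5]`

Take the two reactions as drawn, and ask what sits on the reacting atoms. In both, the ketene carbon C9 is joined through C1 to C7, and C7 carries the carbonyl oxygen O3. The partner in both is `[O:5]=[C:6](C(F)(F)F)C(F)(F)F`, whose carbon C6 bears two trifluoromethyl groups and whose oxygen is O5. Which bonds must form? O3-C6 forms and C9-O5 forms. As drawn, C7-C1 rises to a double bond, and O3-C7, C1-C9 and C6-O5 each drop to a single bond. The drawn product `[O:4]=[C:9]1[CH:1]=[C:7](C(F)(F)F)[O:3][C:6](C(F)(F)F)(C(F)(F)F)[O:5]1` has a six-membered ring.

What has been changed? Only the group on C7: you have trifluoromethyl in `[O:4]=[C:9]=[CH:1][C:7](=[O:3])C(F)(F)F` and phenyl in `[O:4]=[C:9]=[CH:1][C:7](=[O:3])c1ccccc1`. C7 takes on no new partner, but it is bonded to O3, which does.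

What would you expect from the structures alone? The forecaster reasoned that O3 reaching C6 would set the barrier and that O5 reaching C9 would not. A phenyl group should feed electron density into the carbonyl and make the approach of O3 to C6 easier. A trifluoromethyl group should pull density from that carbonyl and do the opposite. The forecaster concluded that the phenyl member would have the lower barrier and guessed a size for the gap.

Unless something else is named, an energy here is an electronic energy at ωB97M-V/def2-TZVP on geometries from B3LYP-D3(BJ)/def2-SVP in the gas phase, and a barrier is counted from the separated molecules. On the direction, the blind forecast that the phenyl member would have the lower barrier holds: the barrier in electronic energy above the separated molecules at ωB97M-V/def2-TZVP//B3LYP-D3(BJ)/def2-SVP in the gas phase for the phenyl member, -1.4 kcal/mol, is lower than that for the trifluoromethyl member, 1.2 kcal/mol. The blind forecast of 3.0 kcal/mol for the gap by which the phenyl member would lie below the other, both barriers taken in electronic energy above the separated molecules at ωB97M-V/def2-TZVP//B3LYP-D3(BJ)/def2-SVP in the gas phase, came out 0.4 kcal/mol too large, which counts as a hit. The barrier in electronic energy above the separated molecules at ωB97M-V/def2-TZVP//B3LYP-D3(BJ)/def2-SVP in the gas phase of the phenyl member lies 2.6 kcal/mol below that of the trifluoromethyl member.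

Now you can open up each transition state. By bond order is meant the Wiberg bond order in the IAO basis, by charge the IAO charge, at B3LYP-D3(BJ)/def2-SVP. How far along is each one? The transition state is early in both members. In the calculation, the trifluoromethyl member shows 1.94 Å for O3-C6 and 2.07 Å for C9-O5 at the transition state of the trifluoromethyl member. The phenyl member shows 1.92 Å for O3-C6 and 2.16 Å for C9-O5 at the transition state of the phenyl member.

Which quantities do you compare across the pair? Begin with those the two share: the two members are about the same in the O3-C6 distance, the charge on C9 and the charge on C6, all at the transition state. Now take the other new bond, C9-O5, where C9-O5 at the transition state of the trifluoromethyl member, 2.07 Å, is shorter than that bond at the transition state of the phenyl member, 2.16 Å. And what about the oxygen next to the varied group? There, the charge on O3 at the transition state of the trifluoromethyl member, -0.38 e, is more positive than that at the transition state of the phenyl member, -0.41 e. At the ketone oxygen, the computed structures have O5 with a charge of -0.42 e at the transition state of the trifluoromethyl member and O5 with a charge of -0.44 e at the transition state of the phenyl member.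

Where does the step end? The reaction energy in electronic energy between the separate, relaxed molecules of the two sides at ωB97M-V/def2-TZVP//B3LYP-D3(BJ)/def2-SVP in the gas phase for the trifluoromethyl member, -29.8 kcal/mol, is higher than that for the phenyl member, -33.2 kcal/mol.

Does the barrier go along with the C9-O5 distance at the transition state here?

In this pair the lower barrier in electronic energy above the separated molecules at ωB97M-V/def2-TZVP//B3LYP-D3(BJ)/def2-SVP in the gas phase goes with the longer C9-O5 distance at the transition state.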